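The groups at the reacting atoms can be read straight off the drawing: `Fc1cccc([C@@H:3]2[CH:7]=[CH:9][CH2:1][CH:11]=[CH:5]2)c1>>Fc1cccc(-[c:3]2[cH:7][cH:9][cH:1][cH:11][cH:5]2)c1.[H][H]`. As drawn, from left to right, this step is a loss of dihydrogen from a cyclohexa-1,4-diene to an arene.

The left side is one molecule, `Fc1cccc([CH:3]2[CH:7]=[CH:9][CH2:1][CH:11]=[CH:5]2)c1`. Its diene ring has six carbon atoms, and a fluorophenyl group hangs on that ring, with the fluorine meta to the ring junction. The reacting carbons are C3 and C1, across the ring from each other. C3 bears the fluorophenyl group and one hydrogen, H3. C1 is a methylene carbon, bearing H1 and one further hydrogen. Both reacting carbons are flanked by the ring's two double bonds, drawn at C7-C9 and C11-C5.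

The right side is two molecules. One is `Fc1cccc(-[c:3]2[cH:7][cH:9][cH:1][cH:11][cH:5]2)c1`, a biaryl in which the diene ring has become a benzene ring, joined to the fluorophenyl group through C3. The other is dihydrogen, `[H][H]`. One new bond is drawn, H3-H1, between the two named hydrogens. Two bonds are gone, H3-C3 and C1-H1. On the right, C3 carries no hydrogen, and C1 carries one. C3-C7, C3-C5, C9-C1 and C1-C11, drawn single on the left, gain double-bond character in the benzene ring. C7-C9 and C11-C5, drawn double on the left, are bonds of that same ring on the right.

The geometries, the harmonic frequencies and the energies all come from one level, B3LYP-D3(BJ)/def2-SVP in the gas phase; the class is one in which one molecule becomes two; a reaction energy here is the product side's energy less the reactant side's, taken between the separate, relaxed molecules of the two sides; 298.15 K, every species an ideal gas at 1 atm. The correction of this step is -13.1 kcal/mol: its reaction energy is -5.2 kcal/mol in electronic energy and -18.3 kcal/mol in free energy. By itself the entropy term is -7.4 kcal/mol: each of the two products has translation and rotation of its own, where the one reactant had a single share; beside the entropy term stands -5.7 kcal/mol of zero-point energy and thermal enthalpy. Taking every class together, over 8,144 computed steps in which one molecule becomes two, none larger than 24 non-hydrogen atoms, -15.1 kcal/mol is the median correction, and from -17.1 kcal/mol to -13.3 kcal/mol lie four in five; for a step whose class is not counted, that gives: electronic reaction energy less 15.1 kcal/mol, margin 2.0 kcal/mol. The margin is too narrow for some kinds of splitting, though, which take off about 18 kcal/mol. Counting this class alone, 117 steps give a median correction of -13.8 kcal/mol, four in five between -15.3 kcal/mol and -13.3 kcal/mol; the step told here stands over that range. On a further step of the class the estimate of the reaction energy in free energy is its electronic reaction energy less 13.8 kcal/mol, give or take 1.5 kcal/mol, as far as that range reaches from the median; neither margin says how accurate a reaction energy is at this level: each measures the spread of the correction. On this step, by the count of molecules alone, -5.2 kcal/mol less 15.1 kcal/mol gives -20.3 kcal/mol, 2.0 kcal/mol from the computed -18.3 kcal/mol: inside the count's margin of 2.0 kcal/mol. By the class's rule the estimate is -5.2 kcal/mol less 13.8 kcal/mol, or -19.0 kcal/mol: a gap of 0.7 kcal/mol to the computed -18.3 kcal/mol, inside that rule's margin of 1.5 kcal/mol; on this step the class's rule is the closer of the two; a step beyond the end of the class's range that lies nearer the median can still lie inside the class's margin, which is that range's longer side.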